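What barrier and what transition state belong to the step `[CH2:9]=[N:5][OH:8]>>[H]/[N:5]=[CH:9]/[OH:8]`? The forecaster saw the two structures and the bonds that change, and it saw no number of the calculation. In the reactant H9 is bonded to C9, and the hydroxyl oxygen O8 stands on N5. In the product the former H9 stands on N5 and O8 on C9. So C9-H9 and O8-N5 break, N5-H9 and C9-O8 form, and the carbon-nitrogen bond stays in place.

The forecaster pictured one four-center exchange, with both migrating groups bridged over the carbon-nitrogen bond. The forecaster expected the light H9 to stand slightly past the midpoint between C9 and N5. The forecaster reasoned that oxygen would move slowly as a heavy migrant, so C9-O8 should still be long at the transition state. The forecaster thought the reaction only mildly exothermic, and it concluded that the swap should be roughly symmetric, with a central transition state. The forecaster argued that no lone pair would be well placed to help the bridging. A strong carbon-hydrogen bond and a nitrogen-oxygen bond would both have to break in that arrangement. The barrier should therefore lie well beyond that of a simple hydrogen shift on its own.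

Now the calculation. The reacting atoms form a ring of four atoms, and the optimised structure has a single imaginary frequency of 1573i cm-1. In that mode, N5-H9 makes up 53% of the stretching of the four forming and breaking bonds in the imaginary mode, and C9-H9 makes up 33% of the stretching of the four forming and breaking bonds in the imaginary mode.

The hydrogen ends up with N5-H9 measuring 1.02 Å at the product end of the path. The reacting ring holds N5-H9 measuring 1.52 Å at the transition state, and the forecast of 1.30 Å for N5-H9 was 0.22 Å too short. The oxygen ends up with C9-O8 measuring 1.34 Å at the product end of the path. The ring holds C9-O8 measuring 1.93 Å at the transition state. The forecast of 1.90 Å for C9-O8 was 0.03 Å too short, which counts as a hit. The two bonds that break start from C9-H9 measuring 1.09 Å at the reactant end of the path and O8-N5 measuring 1.38 Å. The ring holds them at C9-H9 measuring 1.32 Å at the transition state and O8-N5 measuring 2.12 Å.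

The electrons come next. Bond orders are Wiberg bond orders in the IAO basis and charges are IAO charges, at B3LYP-D3(BJ)/def2-SVP. The two bonds that break keep a bond order of 0.47 for C9-H9 at the transition state and a bond order of 0.44 for O8-N5. The two new bonds reach a bond order of 0.25 for N5-H9 and a bond order of 0.30 for C9-O8. In terms of progress, C9-H9 stands at 51% of its change in bond order, and O8-N5 stands at 71% of its change in bond order. For the new bonds, N5-H9 stands at 27% of its change in bond order, and C9-O8 stands at 19% of its change in bond order. The four forming and breaking bonds have made 42% of their change in bond order on average. On the look of the transition state, the blind forecast that the transition state would be central holds: the transition state is central. The path has a single stage. As for the sequence, along the path O8-N5 changes before C9-O8, and along the path C9-O8 lags behind C9-H9.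

The charges belong beside this. The oxygen shows O8 with a charge of -0.41 e at the reactant end of the path and then O8 with a charge of -0.69 e at the transition state. The carbon shows C9 with a charge of -0.16 e at the reactant end of the path and then C9 with a charge of 0.09 e at the transition state.

The energy remains. Unless something else is named, an energy here is an electronic energy at ωB97M-V/def2-TZVP on geometries from B3LYP-D3(BJ)/def2-SVP in the gas phase, and a barrier is counted from the minimum at the reactant end of the path. The step comes with a reaction energy in electronic energy between the minima at the two ends of the path at ωB97M-V/def2-TZVP//B3LYP-D3(BJ)/def2-SVP in the gas phase that comes to -40.2 kcal/mol. At this level the step is more exothermic than the forecaster expected. The climb comes out as a barrier in electronic energy above the minimum at the reactant end of the path at ωB97M-V/def2-TZVP//B3LYP-D3(BJ)/def2-SVP in the gas phase that comes to 98.6 kcal/mol. The blind forecast of 85.0 kcal/mol for the barrier in electronic energy above the minimum at the reactant end of the path at ωB97M-V/def2-TZVP//B3LYP-D3(BJ)/def2-SVP in the gas phase was 13.6 kcal/mol too low.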